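`C[CH:8]=[C:2]=O.FC(F)(F)C=[C:5]=[O:3]`

Reading the drawing first: a methyl group and one hydrogen on C8, a carbonyl oxygen on C2, and, on the other molecule, a trifluoromethyl group on the carbon next to C5, with O3 doubly bonded to C5. Whole step as drawn: `C[CH:8]=[C:2]=O.FC(F)(F)C=[C:5]=[O:3]>>C[C@@H:8]1[C:2](=O)[O:3]/[C:5]1=C/C(F)(F)F`. As drawn, from left to right, this step is a [2+2] cycloaddition of two ketenes to a 4-alkylidene beta-lactone (the diketene type).

Both molecules are ketenes, each a chain of two carbons and one oxygen joined by two consecutive double bonds. Methyl ketene has C8 double-bonded to C2, and C2 double-bonded to its own oxygen. That carbon-oxygen double bond is still drawn in the product. Note to self: the two ketenes do not use the same bond. The methyl ketene reacts through its carbon-carbon double bond, C8 and C2. The trifluoromethyl ketene reacts through its carbon-oxygen double bond, C5 and O3. Its carbon-carbon double bond stays as drawn, and the carbon carrying the trifluoromethyl group keeps its hydrogen.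

C8-C5 forms, a new carbon-carbon bond between the two molecules. C2-O3 forms, a new carbon-oxygen bond between them. C8-C2 drops to a single bond. C5-O3 drops to a single bond.

New in the product is a four-membered ring of three carbons and one oxygen: C8, C2, O3, C5. C8 now bears the methyl group, one hydrogen and two ring bonds, and is drawn as a stereocentre. C2 bears the carbonyl oxygen outside the ring and is bonded to O3. C5 bears O3 and the double bond outside the ring.

Gas phase, electronic energies, barriers from the separated molecules; the geometries come from B3LYP-D3(BJ)/def2-SVP. At B3LYP/def2-SVP this step's barrier is 16.4 kcal/mol, at B3LYP-D3(BJ)/def2-SVP 10.5 kcal/mol: a move by -5.9 kcal/mol. The class's own record, 266 steps computed alike: a median move of -6.1 kcal/mol, eight of ten from -7.6 kcal/mol to -4.8 kcal/mol: this step lies inside that span. The barrier at B3LYP/def2-SVP with the class's median added came within 1.5 kcal/mol of the barrier at B3LYP-D3(BJ)/def2-SVP in eight of ten or more of these steps: allow for as much on a next step of the class. For this step the sum is 10.3 kcal/mol and the barrier at B3LYP-D3(BJ)/def2-SVP 10.5 kcal/mol: 0.2 kcal/mol apart, within the allowance.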